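`C[C:2]#[N+:9][CH2-:7].C[C:1](C(F)F)=[O:3]>>C[C:2]1=[N:9][CH2:7][O:3][C@@:1]1(C)C(F)F`

`[CH:2]#[N+:9][CH2-:7].C[C:1](C(F)F)=[O:3]>>C[C@@:1]1(C(F)F)[CH:2]=[N:9][CH2:7][O:3]1`

Taken from left to right as drawn, the one reaction is a 1,3-dipolar cycloaddition of a nitrile ylide to a carbonyl group and so is the other.

The one change between the two structures is the group on C2: the methyl member has a methyl group there, the hydrogen member a hydrogen atom. On the left-hand side of each reaction stand two separate molecules. One is the nitrile ylide, a chain of three atoms: C2 is joined by a triple bond to N9, which bears a positive charge, and N9 is joined to C7, a methylene end with a negative charge. The other is a ketone: its carbonyl carbon C1 carries a methyl group and a difluoromethyl group and is double-bonded to O3. On the right-hand side stands one molecule with a five-membered ring, running C1, C2, N9, C7, O3 and back to C1, and with no formal charges. Two bonds form, C1-C2 and C7-O3. C1-O3 drops to a single bond, and the triple bond at C2 is a double bond in the ring. The changed group sits directly on C2 on both sides: on the left at the end of the ylide chain, on the right on the ring atom that holds the new bond to C1.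

The level B3LYP-D3(BJ)/def2-SVP and electronic energy are common to the four reaction energies; a difference of 1.0 kcal/mol or less is too close to call; above that, the lower reaction energy is the more negative or less positive one; the four numbers rest on the structures optimised in the gas phase; one definition serves both members: right-hand side less left-hand side, taken between the separate, relaxed molecules of the two sides.

In the gas phase, -60.3 kcal/mol is computed as the reaction energy of the methyl member, -57.2 kcal/mol as that of the hydrogen member; the two differ by 3.1 kcal/mol, with the methyl member the lower.

Taken in a conductor-like polarizable continuum model of acetonitrile, the reaction energy is -58.9 kcal/mol in the methyl member's case and -55.5 kcal/mol in the hydrogen member's; the two differ by 3.4 kcal/mol, with the methyl member the lower.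

Run the hydrogen member's reaction forwards and the methyl member's backwards, on paper: the energy of that exchange is the hydrogen member's reaction energy less the methyl member's.

The shifts from the gas phase to the conductor-like model of acetonitrile are +1.4 kcal/mol (the methyl member) and +1.7 kcal/mol (the hydrogen member); the difference reads +3.1 kcal/mol in the gas phase and +3.4 kcal/mol in the conductor-like model of acetonitrile and so changes by 0.3 kcal/mol.

In this class, where 35 pairs of 33 reactions are counted, 0.3 kcal/mol is the median size of a difference's change, 2.2 kcal/mol that of a reaction energy's shift; in eight pairs out of ten the change is 0.6 kcal/mol or less; a lower member is named in the gas phase in 25 pairs; in the conductor-like model of acetonitrile that member stays lower in 23, gives way in none, and the call is too close in 2; this pair was itself counted.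

On a further pair from this class, the difference in the gas phase is kept as the estimate in the conductor-like model of acetonitrile, with 0.6 kcal/mol either way covering eight cases out of ten; the lower member stays the lower in 23 of 25 pairs that can be ranked; for a single reaction energy the median shift is 2.2 kcal/mol, two times the difference's 0.3 kcal/mol or more; agreement between the two settings is counted; the accuracy of the continuum model is a separate matter.

This pair: a change of 0.3 kcal/mol in the difference, within the 0.6 kcal/mol that covers eight pairs in ten; and the methyl member keeps the lower reaction energy from the gas phase to the conductor-like model of acetonitrile.

How often such an estimate holds was counted on some computed cases of the class; for further cases it may hold less often.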